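`OCC#[C:6][CH2:2][CH:1]=[O:4]`

Look at the groups around the reacting atoms: an aldehyde group at C1, a carbon-carbon triple bond at C6, and the methylene carbon C2 joining the two: `OCC#[C:6][CH2:2][CH:1]=[O:4]>>OCC#[C:6][O:4][CH:1]=[CH2:2]`. A carbon-oxygen bond forms, a carbon-carbon bond breaks, a carbon-carbon single bond becomes a double bond and a carbon-oxygen double bond becomes a single bond: this pattern the step shares with the other members of its class, steps that start from one molecule, all from two public data sets, all recomputed at one level. For the class it counts which bonds change and which of them share an atom, nothing else in the molecule; no member has more than 10 non-hydrogen atoms.

What is the reactant, then? It is an open chain of five carbons with a functional group at each end. At one end stands the aldehyde carbon C1, which bears one hydrogen and is double-bonded to O4. At the other end stands a hydroxymethyl group, attached to the alkyne carbon that is triple-bonded to C6. C2 bears two hydrogens and is bonded to both C1 and C6. C6 bears no hydrogen.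

Which bonds change, and between which atoms? C6 has C2 as its single-bonded partner in the reactant. In this step, C6-C2 breaks and C6-O4 forms. C2-C1 rises to a double bond, and C1-O4 drops to a single bond. How many atoms take part? Four: at the saddle point, C6, C2, C1 and O4 form a ring of four atoms. What is new in the product? It is an ether: O4 now joins the alkyne carbon C6 to a vinyl group, with C2 as its methylene end.

In this class one molecule passes through the saddle point; its barriers here are measured from the minimum at the reactant end of the path, at B3LYP-D3(BJ)/def2-SVP, gas phase, on that level's own geometries and harmonic frequencies. The energy that vibrations keep at absolute zero, the zero-point energy, differs between starting point and saddle point: that difference is added to the electronic barrier. The electronic barrier of this step, 96.3 kcal/mol, becomes 94.2 kcal/mol with zero-point energy: the correction amounts to -2.1 kcal/mol. 244 steps counted for the class: a median correction of -2.4 kcal/mol, four in five between -3.3 kcal/mol and -1.3 kcal/mol; this step's correction lies inside that range. A margin of 1.1 kcal/mol around the electronic barrier less 2.4 kcal/mol took in at least four in five of these steps: keep it for a further step. Checked on this step itself: 93.9 kcal/mol from the rule, 94.2 kcal/mol from the calculation, a distance of 0.3 kcal/mol, inside the margin.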